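In the azide `N#CC[N:6]=[N+:7]=[N-:2]` the cyanomethyl group stands on N6, and a single methylene carbon separates its cyano group from that nitrogen. N7 is the middle nitrogen and carries the formal plus charge; N2 is the terminal nitrogen, carries the formal minus charge and has no substituent. In the partner `COC(=O)[CH:8]=[CH2:4]` the methyl ester group stands on C8, while C4 is an unsubstituted methylene end. C8 and C4 are joined by the carbon-carbon double bond, and C8 also bears one hydrogen. The azide chain has two ends, N6 and N2, and the double bond has two ends, C4 and C8. Which end meets which? The connectivity of the product `COC(=O)[C@H:8]1[N:2]=[N:7][N:6](CC#N)[CH2:4]1` answers this: N6 is bonded to C4, and N2 is bonded to C8. The nitrogen with the cyanomethyl group meets the methylene end, and the unsubstituted terminal nitrogen meets the carbon with the ester group. The drawn ring runs C8, N2, N7, N6, C4 and back to C8, so it has five members. Two bonds form, N6-C4 and N2-C8, and none breaks. C4-C8 drops to a single bond, and N6-N7 drops to a single bond. The drawn product carries no formal charges, and every atom of both partners is still present in it. C8 now bears four different groups, namely hydrogen, the ester group, N2 and C4, and it is a stereocentre as drawn. At the transition state the reacting atoms form a ring of five atoms, and the ester carbonyl group is s-cis to the reacting C4-C8 double bond. No structure was relaxed in a solvent: each number there rests on single points at the gas-phase geometries and is set against the gas phase; energies are electronic, at B3LYP-D3(BJ)/def2-SVP, the barrier counted from the complex of the two partners; 0.5 kcal/mol or less counts as about the same. For this step the calculation finds a barrier of 15.4 kcal/mol in the gas phase. The cyano group takes no part in the bond changes of the step. In the conductor-like model acetonitrile lowers the barrier by 0.3 kcal/mol and toluene lowers it by 0.1 kcal/mol: both count as about the same as in the gas phase. The ester group stands on C8 in reactant and product alike. In SMD acetonitrile lowers the barrier by 0.6 kcal/mol and toluene lowers it by 0.5 kcal/mol: the second counts as about the same as in the gas phase. The conductor-like model and SMD lie within 0.5 kcal/mol of each other in the barrier, for each solvent. By charge is meant the IAO charge. The labelled atoms are the three azide nitrogens N6, N7 and N2 and the two carbons C4 and C8 of the double bond: at them N6-C4 and N2-C8 form, N6-N7 and C4-C8 each drop to a single bond, and N7-N2 is drawn double on both sides. Signs aside, the labelled atoms bear 0.26 e less charge at the transition state than at the reactant end of the path. Take 100 steps computed alike whose labelled atoms bear over 0.10 e less charge, signs aside, at the transition state: acetonitrile in the conductor-like model lowers the barrier in 31 of them, leaves it about the same in 37 and raises it in 32; this step is among the 37 with about the same barrier; in SMD acetonitrile lowers this step's barrier.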